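`[Pd+:4]([c:1]1cccc(F)c1-c1nc(-c2sc(-c3ccc4c(OCCO4)c3)cc2C)n(C)n1)(<-[P:2](C)(C)C)<-[OH:5][B-:3](O)([c:6]1ccc(F)cc1)O`

A: Start with Pd4-C6 and C6-B3: `[Pd+:4]([c:1]1cccc(F)c1-c1nc(-c2sc(-c3ccc4c(OCCO4)c3)cc2C)n(C)n1)(<-[P:2](C)(C)C)<-[OH:5][B-:3](O)([c:6]1ccc(F)cc1)O>>[Pd:4]([c:1]1cccc(c1-c1nc(-c2c(cc(-c3cc4OCCOc4cc3)s2)C)n(C)n1)F)([c:6]1ccc(cc1)F)(<-[P:2](C)(C)C)<-[OH:5][B:3](O)O`

B: C6 leaves B3 for Pd4.

A: The step is the transmetalation of an aryl boronate to palladium.

B: Pd4 carries the aryl carbon C1, along with P2 and O5, and B3 carries O5 and further hydroxyl groups. The ring at C1 bears a triazole beside the metal-bound carbon, and far out on that triazole hang a methylthiophene and a benzodioxane ring. The ring at C6 has a fluorine para to the boron-bound carbon. P2 belongs to trimethylphosphine. At the start C6 is bound to B3 and already reaches the fourth site on Pd4.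

A: The neural network potential OrbMol v2 supplied both energies and geometries.

B: The forecaster read the cationic palladium as already set up, with no ligand needing to leave and the ipso carbon leaning in opposite the phosphine. It took the step for a slide of that carbon from boron to metal. It judged the carbon bond of the tetrahedral boronate already long and polarised, and it gave the para fluorine little weight. An electrophilic cationic metal meeting an electron-rich boronate suggested a modest barrier, with an early to middling saddle and a bridging ipso carbon. In the gas phase it saw the charges cancel and a strong metal to aryl bond form, with neutral boric acid weakly held through the oxygen. Crowding of the new aryl beside C1 and opposite the phosphine cost something, yet it committed to a clearly downhill step.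

A: What did the calculation find at the metal?

B: Pd4-C6 runs from 2.32 Å at the start to 2.16 Å in the transition state and to 2.04 Å at the end. The guess of 2.22 Å for the forming bond at the saddle point was 0.06 Å too long.

A: The potential mimics ωB97M-V/def2-TZVPD. What happens on the breaking bond?

B: C6-B3 is 1.65 Å at the start and 2.02 Å at the saddle. On the breaking bond at the saddle point the forecaster offered 1.90 Å, which is 0.12 Å too short.

A: How do the ligands stand around Pd4?

B: At the saddle point C6 stands opposite P2, and O5 opposite C1. The angle C1-Pd4-O5 reads 171° at the saddle, against 176° at the start and 174° at the end. The angle C6-Pd4-O5 runs from 70° through 81° in the transition structure to 90°.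

A: And O5, which links both centres?

B: At the start Pd4-O5 is 2.13 Å, at the saddle point 2.15 Å. B3-O5 comes to 1.47 Å at the saddle point, against 1.55 Å at the start and 1.40 Å at the end.

A: What about the energy?

B: Gas-phase electronic energy is meant, measured from the first minimum. The step carries a 13.4 kcal/mol barrier. One initial conformer stands behind the barrier. For the barrier the forecast stood at 10.0 kcal/mol, 3.4 kcal/mol too low.

A: Where does it finish?

B: The step ends 1.6 kcal/mol above its start. The forecast of -15.0 kcal/mol for the end minus the start came out 16.6 kcal/mol too low. That leaves a return barrier of 11.8 kcal/mol.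

A: Only this step of the coupling was computed, starting from the bound boronate.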